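`C=[C:3]1[O:8][C:6](=O)[C@:2]1(C)C(=O)OCC>>C=[C:3]=[O:8].CCOC(=O)[C:2](C)=[C:6]=O`

`C=[C:3]1[O:8][C:6](=O)[C@:2]1(C)c1ccccn1>>C=[C:3]=[O:8].C[C:2](c1ccccn1)=[C:6]=O`

The two reactions shown share their class: either one, taken from left to right as drawn, is a [2+2] cycloreversion of a 4-alkylidene beta-lactone to two ketenes.

Both members start from one four-membered lactone ring that carries a methylene group and a methyl group. Around that ring the atoms run C2, C3, O8, C6 and back to C2; C3 holds the methylene by a double bond, C6 holds a carbonyl oxygen, and C2 holds the methyl group. The right-hand side of each reaction has two separate molecules: plain ketene, which contains C3 and O8, and a substituted ketene, which contains C2 and C6. The bonds C2-C3 and C6-O8 are gone on the right-hand side, and the ring is gone with them. O8-C3 rises to a double bond, and C2-C6 rises to a double bond. The one group that changes stands on C2, an atom whose bonds change. In the ethoxycarbonyl member it is an ester group, joined to C2 through its carbonyl carbon. In the 2-pyridyl member it is a pyridine ring, joined to C2 through the ring carbon next to nitrogen. On the right-hand side it stands on C2 of the substituted ketene, and plain ketene carries no such group.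

Reaction energies are ranked with their signs, the more negative being the lower, and not ranked at 1.0 kcal/mol or less apart; reactants and products keep the structures optimised at B3LYP-D3(BJ)/def2-SVP, at whichever level their energy is computed; only the level changes; the reaction energies stay electronic and in the gas phase; for both members the reaction energy is taken between the separate, relaxed molecules of the two sides, right-hand side less left-hand side.

At B3LYP-D3(BJ)/def2-SVP the ethoxycarbonyl member shows a reaction energy of 21.3 kcal/mol, the 2-pyridyl member one of 24.7 kcal/mol; the two differ by 3.4 kcal/mol, with the ethoxycarbonyl member the lower.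

The reaction energies at ωB97M-V/def2-TZVP are 22.1 kcal/mol (the ethoxycarbonyl member) and 26.1 kcal/mol (the 2-pyridyl member); the two differ by 4.0 kcal/mol, with the ethoxycarbonyl member the lower.

Run the 2-pyridyl member's reaction forwards and the ethoxycarbonyl member's backwards, on paper: the energy of that exchange is the 2-pyridyl member's reaction energy less the ethoxycarbonyl member's.

On going from B3LYP-D3(BJ)/def2-SVP to ωB97M-V/def2-TZVP the reaction energy of the ethoxycarbonyl member shifts by +0.8 kcal/mol, the one of the 2-pyridyl member by +1.4 kcal/mol; the difference was +3.4 kcal/mol and becomes +4.0 kcal/mol: a change of 0.6 kcal/mol.

Within the class (40 counted pairs from 41 reactions), the median shift of a reaction energy is 0.3 kcal/mol in size, the median change of a difference 0.3 kcal/mol; eight in ten differences change by 0.6 kcal/mol or less; a lower member is named at B3LYP-D3(BJ)/def2-SVP in 34 pairs; at ωB97M-V/def2-TZVP that member stays lower in 33, gives way in none, and the call is too close in 1; the pairs counted for the class include this pair.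

Looking ahead to the next pair of this class, the difference at B3LYP-D3(BJ)/def2-SVP serves as the estimate at ωB97M-V/def2-TZVP, to within 0.6 kcal/mol eight times out of ten; in 33 of the 34 ranked pairs the lower member stays the same; here the difference is no steadier than a single reaction energy, whose median shift is 0.3 kcal/mol against 0.3 kcal/mol; the counts compare one setting with the other and give no verdict on either level.

The rule, applied to this pair, misses by 0.6 kcal/mol, within the 0.6 kcal/mol allowed; the ranking is the same both times: the ethoxycarbonyl member lies lower at B3LYP-D3(BJ)/def2-SVP and at ωB97M-V/def2-TZVP.

How often such an estimate holds was counted on some computed cases of the class; for further cases it may hold less often.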